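The forecaster thought of a costly step on seeing the two structures. The step as drawn is `O=C(C[CH2:2]O)[C:4](O)=[O:7]>>O=C1C[CH:2](O)[C:4]1(O)[OH:7]`. C2 carries a hydroxyl group and H2. C4 is the acid carbon, with a hydroxyl group of its own and a double bond to O7. A keto carbon and a methylene group lie between C2 and C4. Across the arrow C2-C4 forms and closes a four-membered ring, C2-H2 breaks, O7-H2 forms, and C4-O7 drops to a single bond. The ketone stays, and C4 ends up with two hydroxyl groups.

The forecaster pictured C2, H2, O7 and C4 as a cyclic four-center array with no catalyst to assist it. It reasoned that a carbon-bound hydrogen would have to cross that array in one motion. Such a transfer should need a nearly linear passage for the hydrogen, and a ring of four atoms could not offer one. The forecaster argued that the carbonyl pi bond would have to break against the full conjugation of the acid. The product should add to the cost, since C4 would give up all of its carbonyl stabilization. The forecaster concluded that the step would be strongly uphill. It inferred from this a late transition state resembling the product. At that saddle point the new C2-C4 bond should already be short. The C2-H2 bond should be strongly stretched on its way toward O7. The forecaster expected a barrier to match this cost.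

Barriers are counted from the minimum at the reactant end of the path; unless something else is named they are given in electronic energy, in the gas phase, at M06-2X/def2-TZVP//B3LYP-D3(BJ)/def2-SVP. The step as a whole carries a reaction energy of 19.3 kcal/mol in electronic energy between the minima at the two ends of the path at M06-2X/def2-TZVP//B3LYP-D3(BJ)/def2-SVP in the gas phase. How high is the saddle point between the two ends? Keeping the structures of the saddle point and of the minima on both sides as B3LYP-D3(BJ)/def2-SVP gave them, the barrier in electronic energy above the minimum at the reactant end of the path in the gas phase is 89.1 kcal/mol at B3LYP-D3(BJ)/def2-SVP, 88.1 kcal/mol at ωB97M-V/def2-TZVP and 88.7 kcal/mol at M06-2X/def2-TZVP. The blind forecast of 72.0 kcal/mol for the barrier in electronic energy above the minimum at the reactant end of the path at M06-2X/def2-TZVP//B3LYP-D3(BJ)/def2-SVP in the gas phase came out 16.7 kcal/mol too low. The path runs in one stage.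

Next comes the geometry of that saddle point, where the reacting atoms form a ring of four atoms. For the ring closure, the path offers C2-C4 measuring 1.57 Å at the product end of the path and C2-C4 measuring 1.99 Å at the transition state. The forecast of 1.70 Å for C2-C4 came out 0.29 Å too short. The alcohol carbon shows C2-H2 measuring 1.11 Å at the reactant end of the path and C2-H2 measuring 1.54 Å at the transition state. The forecast of 1.40 Å for C2-H2 came out 0.14 Å too short. The bond that receives the migrating hydrogen shows O7-H2 measuring 1.27 Å and O7-H2 measuring 0.97 Å at the product end of the path.

The electronic side of the same structure needs its definitions. Charges are IAO charges and bond orders are Wiberg bond orders in the IAO basis, at B3LYP-D3(BJ)/def2-SVP. The three bonds on the move carry a bond order of 0.41 for C2-C4 at the transition state, a bond order of 0.32 for O7-H2 and a bond order of 0.23 for C2-H2. At the carbonyl end there stands a bond order of 1.16 for C4-O7. The migrating hydrogen appears as H2 with a charge of 0.10 e at the reactant end of the path and as H2 with a charge of 0.36 e at the transition state. The oxygen that receives it appears as O7 with a charge of -0.41 e at the reactant end of the path and as O7 with a charge of -0.59 e at the transition state.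

How far has each bond come along its own change? C2-H2 has made 75% of its change in bond order, while C2-C4 has made 44% of its change in bond order. O7-H2 has made 37% of its change in bond order. On average the three forming and breaking bonds stand at 52% of their change in bond order, and the same structure has a synchronicity of 0.78 at the transition state. The blind forecast that the transition state would be late does not hold: the saddle point is central.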